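The question is which bonds are made and broken in the step `[CH:3]#[N+:6][NH-:9].C=CCN1C(=O)[CH:5]=[CH:8]C1=O>>C=CCN1C(=O)[C@H:5]2[CH:3]=[N:6][NH:9][C@H:8]2C1=O`, and how high its barrier is.

Two bonds have to be made, C3-C5 and N9-C8, and no bond breaks as drawn. C3-N6 drops to a double bond. C5-C8 drops to a single bond.

One partner is a chain of three heavy atoms, C3, N6 and N9. C3 carries one hydrogen and is triply bonded to N6, N6 bears a formal positive charge, and N9 carries one hydrogen and bears a formal negative charge. The other partner is a five-membered imide ring: a ring nitrogen flanked by two carbonyl groups, with the double bond between C5 and C8 closing the ring opposite that nitrogen. C5 and C8 each carry one hydrogen and are equivalent as drawn. An allyl group stands on the ring nitrogen, and its carbon-carbon double bond appears unchanged in the product.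

The two ends of the chain are the atoms that take up the new bonds: C3 bonds to C5, and N9 bonds to C8. Both new bonds belong to the same step. They close a new five-membered ring of C3, N6, N9, C8 and C5, which shares the C5-C8 bond with the imide ring. At the transition state the reacting atoms form a ring of five atoms.

The product bears no formal charges. C3 keeps its hydrogen and is doubly bonded to N6, N9 keeps its hydrogen, and C5 and C8 each keep theirs and become stereocentres. What remains is the barrier of this ring closure.

No structure was relaxed in a solvent: each number there rests on single points at the gas-phase geometries and is set against the gas phase; energies are electronic, at B3LYP-D3(BJ)/def2-SVP, the barrier counted from the complex of the two partners; 0.5 kcal/mol or less counts as about the same.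

For the ring closure the calculation gives a barrier of 5.7 kcal/mol in the gas phase.

The conductor-like model lowers the barrier by 0.5 kcal/mol in acetonitrile and lowers it by 0.3 kcal/mol in toluene: both count as about the same as in the gas phase.

SMD raises the barrier by 0.1 kcal/mol in acetonitrile and raises it by 0.1 kcal/mol in toluene: both count as about the same as in the gas phase.

Between the conductor-like model and SMD the barrier differs most for acetonitrile: by 0.6 kcal/mol, SMD's being the higher.

The charges are IAO charges.

The labelled atoms are C3, N6 and N9 of the three-atom chain and C5 and C8 of the imide ring, and at them C3-C5 and N9-C8 form, C3-N6 drops to a double bond and C5-C8 drops to a single bond.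

Signs aside, the labelled atoms bear 0.17 e less charge at the transition state than at the reactant end of the path.

Take 100 steps computed alike whose labelled atoms bear over 0.10 e less charge, signs aside, at the transition state: acetonitrile in the conductor-like model lowers the barrier in 31 of them, leaves it about the same in 36 and raises it in 33; this step is among the 36 with about the same barrier; in SMD acetonitrile leaves this step's barrier about the same.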